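Let us begin with the groups as drawn in `c1ccc([N-:9][N+:6]#[CH:5])cc1.C[C:7](C)=[CH2:2]>>C[C:7]1(C)[N:9](c2ccccc2)[N:6]=[CH:5][CH2:2]1`. The phenyl group sits on N9, C5 carries one hydrogen, C2 is a methylene end, and C7 bears two methyl groups. N6 stands between C5 and N9. Two bonds form, C5-C2 and N9-C7, so a ring of five atoms closes, and C2-C7 drops to a single bond while C5-N6 drops from a triple to a double bond.

The second member has `[CH2:2]=[C:7](C)C(C)=O` as its alkene. One methyl group on C7 becomes an acetyl group, and nothing else changes. C7 is an atom that takes up a new bond, and C2 stands next to it.

What should that do? The forecaster reasoned that the reactivity of this dipole would depend on how low the empty orbital of the alkene sat. The forecaster argued that the acetyl group would pull electron density out of the double bond and would lower that orbital. It thought the two methyl groups would if anything raise it. The forecaster judged that this electronic effect of the acetyl group would decide the matter. It expected the acetyl member to have the lower barrier and guessed a figure for the gap.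

For the energies, energies are given in electronic energy at ωB97M-V/def2-TZVP//B3LYP-D3(BJ)/def2-SVP in the gas phase and a barrier is counted from the separated molecules, unless something else is named. The blind forecast that the acetyl member would have the lower barrier holds: the barrier in electronic energy above the separated molecules at ωB97M-V/def2-TZVP//B3LYP-D3(BJ)/def2-SVP in the gas phase for the methyl member, 7.0 kcal/mol, is higher than that for the acetyl member, 1.3 kcal/mol. On the size of the gap, the blind forecast of 3.0 kcal/mol for the gap by which the acetyl member would lie below the other, both barriers taken in electronic energy above the separated molecules at ωB97M-V/def2-TZVP//B3LYP-D3(BJ)/def2-SVP in the gas phase, came out 2.7 kcal/mol too small. From one member to the other, the barrier in electronic energy above the separated molecules at ωB97M-V/def2-TZVP//B3LYP-D3(BJ)/def2-SVP in the gas phase of the acetyl member lies 5.7 kcal/mol below that of the methyl member.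

Now we draw the two saddle points. In each member the reacting atoms form a ring of five atoms. The acetyl member is s-trans, with its carbonyl oxygen on the side of its bond to C7 away from the double bond C2-C7.

The group sits on C7. The next bond to ask about is N9-C7. N9-C7 at the transition state of the acetyl member, 2.66 Å, is longer than that bond at the transition state of the methyl member, 2.62 Å.

Then we go to the other end of the alkene and the bond at C2. Both distances go on the board here: the methyl member has C5-C2 at 2.29 Å and N9-C7 at 2.62 Å at the transition state of the methyl member. The acetyl member has C5-C2 at 2.28 Å and N9-C7 at 2.66 Å at the transition state of the acetyl member.

For the progress of the bonds, the bond orders are of Wiberg's kind, in the IAO basis, at B3LYP-D3(BJ)/def2-SVP. The two members are about the same in the C5-C2 distance, the share of its change in bond order that C5-C2 has made and the share of its change in bond order that N9-C7 has made, all at the transition state. Where on the path do the saddle points sit? The transition state is early in both members.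

And where does the step end, once the ring has closed? The reaction energy in electronic energy between the separate, relaxed molecules of the two sides at ωB97M-V/def2-TZVP//B3LYP-D3(BJ)/def2-SVP in the gas phase for the methyl member, -65.7 kcal/mol, is higher than that for the acetyl member, -67.5 kcal/mol.

How far does the effect hang on the level? The barrier in electronic energy above the separated molecules at B3LYP-D3(BJ)/def2-SVP in the gas phase for the acetyl member, -3.6 kcal/mol, is lower than that for the methyl member, 2.6 kcal/mol.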